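Notes on `C=C(O)[C:1](N)([N:4]=[C:9]=C)[CH2:7]N>>C=C(O)/[C:1](N)=[N:4]/[C:9](=C)[CH2:7]N`, read off the drawing before anything else. C1 in the reactant `C=[C:9]=[N:4][C:1](N)([CH2:7]N)C(=C)O` is a saturated carbon with four different neighbours: an amino group, the hydroxyvinyl group, the nitrogen N4 and the aminomethyl carbon C7. N4 is doubly bonded to C9, and C9 carries a further double bond to a terminal methylene, so the unit on N4 is cumulated. C7 is a methylene carbon with its own amino group.

In the product `C=[C:9]([CH2:7]N)/[N:4]=[C:1](\N)C(=C)O` the aminomethyl group sits on C9. So C7-C9 forms and C7-C1 breaks. Between the two drawings C1-N4 rises to a double bond and C9-N4 drops to a single bond. C9 keeps its terminal methylene; C1 keeps the amino and hydroxyvinyl groups. The reacting atoms C1, N4, C9 and C7 make a ring of four atoms at the saddle point.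

What would one expect without numbers? The forecaster reasoned that the amino and hydroxyvinyl groups on C1 would stabilise positive character there once the bond to C7 loosens. It reasoned that C9 should be electrophilic and should welcome incoming electron density. From this the forecaster concluded that the old bond would be stretched further than the new bond had closed, so the breaking bond should be the one further along. Both distances were expected to be long. On the barrier, the forecaster argued that a four-centred shift of a saturated carbon should be electronically disfavoured, so that the climb should be costly.

Now the geometry at the saddle point. The calculation gives this comparison of the two contacts of C7: C7-C9 at the transition state, 2.17 Å, is shorter than C7-C1, 2.30 Å. For the forming bond, the blind forecast of 2.20 Å for C7-C9 at the transition state is 0.03 Å longer than the calculated value and counts as a hit. For the breaking bond, the forecast of 2.30 Å for C7-C1 is exactly the calculated value and counts as a hit.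

Lengths alone do not say how far each bond has changed, so bond orders come next. A note on definitions: charges are IAO charges and bond orders are Wiberg bond orders in the IAO basis, at B3LYP-D3(BJ)/def2-SVP on the data set's geometries. The calculation gives C7-C9 with a bond order of 0.39 at the transition state and C7-C1 with a bond order of 0.27. On how far each has come: C7-C9 has made 39% of its change in bond order, and C7-C1 has made 73% of its change in bond order. On the two changing bonds: the blind forecast that C7-C1 would be further along than C7-C9 at the transition state holds: at the transition state, C7-C9 is less advanced than C7-C1. The calculation also gives a synchronicity of 0.70 at the transition state. Where does the saddle point stand between the two sides? On average the two forming and breaking bonds stand at 56% of their change in bond order at the transition state, and the transition state is central.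

What about the two bonds to nitrogen? The calculation finds C1-N4 with a bond order of 1.09 at the transition state and C9-N4 with a bond order of 1.65.

How is charge spread over the three carbons of the ring? The calculation puts a charge of -0.29 e on C7, a charge of 0.31 e on C1 and a charge of 0.21 e on C9.

Only now the energies. Convention for these notes: energies are given in electronic energy at B3LYP-D3/TZVP in the gas phase, unless something else is named, and a barrier is counted from the reactant as the data set optimised it on its own. The saddle point and the energies, at B3LYP-D3/TZVP, come from the RGD1 data set, which assigned the saddle point to this reaction with a trained classifier and reports no path followed from it at a DFT level; ours, on the data set's geometries, are the bond orders and charges, at B3LYP-D3(BJ)/def2-SVP. For the forward step the calculation gives a barrier in electronic energy at B3LYP-D3/TZVP in the gas phase (above the reactant as the data set optimised it on its own) that comes to 65.7 kcal/mol. On the height of the barrier: the blind forecast of 42.0 kcal/mol for the barrier in electronic energy at B3LYP-D3/TZVP in the gas phase (above the reactant as the data set optimised it on its own) lies 23.7 kcal/mol under the calculated value. Comparing the two sides, the calculation gives a reaction energy in electronic energy at B3LYP-D3/TZVP in the gas phase (between the molecules of the two sides, each as the data set optimised it on its own) that comes to -21.1 kcal/mol. For the way back, the calculation gives an 86.9 kcal/mol reverse barrier in electronic energy at B3LYP-D3/TZVP in the gas phase (above the product as the data set optimised it on its own).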